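Start with the groups on the reacting atoms, and read them off this reaction: `COC(=O)[N-:9]/[N+:2](C)=[N:7]/C.CC(=O)O[CH:6]=[CH2:1]>>COC(=O)[N:9]1[N:2](C)[N:7](C)[CH2:1][C@@H:6]1OC(C)=O`. The step drawn here, read from left to right, is a 1,3-dipolar cycloaddition of an azimine to an alkene.

What do you find in the left-hand molecule? Three nitrogens stand in a row: N9, N2 and N7. N9 carries the formal negative charge and a methoxycarbonyl group, attached through its carbonyl carbon, and a single bond joins N9 to N2. N2 carries the formal positive charge and a methyl group. N7 carries a methyl group as well, and N2 and N7 share a double bond.

And the partner? It is vinyl acetate, with C1 and C6 as the two carbons of its double bond. C6 bears the acetoxy group, attached through oxygen, and one hydrogen. C1 is the methylene end, with two hydrogens and no other group.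

Which bonds change? Two bonds form. N7-C1 joins the nitrogen with the methyl group to the methylene end, and N9-C6 joins the nitrogen with the methoxycarbonyl group to the carbon with the acetoxy group. N7-N2 drops to a single bond, and C1-C6 drops to a single bond.

What is new in the product? A five-membered ring of N9, N2, N7, C1 and C6 has closed, and it is drawn with no formal charges. C6 now bears N9 beside its acetoxy group and is drawn as a stereocentre, while C1 is a ring methylene bonded to N7.

Electronic energies in the gas phase, barriers from the separated molecules; both levels on geometries from B3LYP-D3(BJ)/def2-SVP. This step's barrier reads 3.9 kcal/mol at B3LYP-D3(BJ)/def2-SVP and 11.3 kcal/mol at ωB97M-V/def2-TZVP, a move by +7.4 kcal/mol. The 154 steps of its class computed alike show +7.6 kcal/mol in the median for that change, eight of ten between +5.4 kcal/mol and +9.5 kcal/mol: this step lies inside that span. The barrier at B3LYP-D3(BJ)/def2-SVP with the class's median added came within 2.2 kcal/mol of the barrier at ωB97M-V/def2-TZVP in eight of ten or more of these steps: allow for as much on a next step of the class. For this step too the sum came within the allowance: 11.5 kcal/mol, 0.2 kcal/mol from its barrier at ωB97M-V/def2-TZVP.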